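Two bonds have to form and one has to break in `c1cncc(C[C:9]#[CH:2])c1.C[S:4][OH:5]>>C[S@@:4](/[CH:2]=[CH:9]/Cc1cccnc1)=[O:5]`: C9-H5 and C2-S4 form, and O5-H5 breaks. In `C[S:4][OH:5]` the sulfur S4 carries a methyl group and O5, and O5 carries H5. In `[CH:2]#[C:9]Cc1cccnc1` the terminal carbon C2 is triple-bonded to C9, and a methylene group links C9 to the pyridine ring. The drawn product `C[S@:4](=[O:5])/[CH:2]=[CH:9]/Cc1cccnc1` has S4 on C2 and the former H5 on C9. As drawn, from left to right, this step is a syn addition of a sulfenic acid to an alkyne over five centres, giving the vinyl sulfoxide.

How high is the climb to the saddle point of this step? Does the figure change when another kind of energy replaces the bare electronic energy? And from which starting point is it counted? The setting, unless another is named: electronic energy, ωB97M-V/def2-TZVP//B3LYP-D3(BJ)/def2-SVP, the gas phase, with a barrier measured from the separated molecules. In that convention the step carries a barrier that comes to 15.2 kcal/mol above the separated molecules, in electronic energy at ωB97M-V/def2-TZVP//B3LYP-D3(BJ)/def2-SVP in the gas phase.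

Zero-point energy is the first term to enter, and the step then shows a barrier that comes to 14.1 kcal/mol above the separated molecules, in electronic energy with zero-point energy at ωB97M-V/def2-TZVP//B3LYP-D3(BJ)/def2-SVP in the gas phase. The enthalpy of activation is the enthalpy difference between the transition state and its starting point, which includes the thermal energy of the molecules at the chosen temperature besides their zero-point energy. Next in line stands a barrier that comes to 13.5 kcal/mol above the separated molecules, in enthalpy at ωB97M-V/def2-TZVP//B3LYP-D3(BJ)/def2-SVP in the gas phase. Free energy is the following kind, and it comes with a barrier that comes to 26.2 kcal/mol above the separated molecules, in free energy (harmonic, 1 atm) at ωB97M-V/def2-TZVP//B3LYP-D3(BJ)/def2-SVP in the gas phase. The low modes are the next thing to treat differently, and that treatment brings a barrier that comes to 27.1 kcal/mol above the separated molecules, in free energy (low modes after Grimme, 1 atm) at ωB97M-V/def2-TZVP//B3LYP-D3(BJ)/def2-SVP in the gas phase. The standard state remains, and with it changed the step stands at a barrier that comes to 25.2 kcal/mol above the separated molecules, in free energy (low modes after Grimme, 1 M) at ωB97M-V/def2-TZVP//B3LYP-D3(BJ)/def2-SVP in the gas phase. The corresponding shift has its own figure: at B3LYP-D3(BJ)/def2-SVP in the gas phase, free energy (low modes after Grimme, 1 M) in place of electronic energy raises the barrier, counted from the separated molecules, by 10.0 kcal/mol.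

Every barrier up to here has stood above the separated molecules. From where else can the count begin? The two partners form a complex, and that minimum is a second zero. The step then carries a barrier that comes to 21.7 kcal/mol above the complex of the two partners, in electronic energy at ωB97M-V/def2-TZVP//B3LYP-D3(BJ)/def2-SVP in the gas phase. Free energy from the same zero comes with a barrier that comes to 20.7 kcal/mol above the complex of the two partners, in free energy (low modes after Grimme, 1 M) at ωB97M-V/def2-TZVP//B3LYP-D3(BJ)/def2-SVP in the gas phase. Counted from the complex of the two partners the barrier in electronic energy at B3LYP-D3(BJ)/def2-SVP in the gas phase is 9.4 kcal/mol higher than counted from the separated molecules. The depth of the complex is no sharp number here: in a double-zeta basis close partners borrow each other's basis functions, and that lowers both the complex and the transition state by a few kcal/mol against the separated molecules.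

The path ends on a reaction energy that comes to -17.5 kcal/mol between the minima at the two ends of the path, in electronic energy at B3LYP-D3(BJ)/def2-SVP in the gas phase. It also carries a reaction energy that comes to -25.5 kcal/mol between the minima at the two ends of the path, in electronic energy at ωB97M-V/def2-TZVP//B3LYP-D3(BJ)/def2-SVP in the gas phase.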